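I start with what is drawn. The reactant `C[N:6]1C[CH:8]=[N:2]N[C:9]1=O` is a six-membered ring. N6 carries a methyl group. On one side N6 is bonded to the carbonyl carbon C9, on the other to a methylene, and that methylene is bonded to C8. C8 bears one hydrogen and is double-bonded to N2. N2 is bonded to a ring nitrogen that bears a hydrogen, and that nitrogen is bonded to C9. The ring is closed.

Now the product, `C[N:6]1C[CH:8]1[N:2]1N[C:9]1=O`. I see two three-membered rings joined through the bond from C8 to N2. One ring holds N6, the methylene and C8. The other holds N2, the hydrogen-bearing nitrogen and C9, which keeps its oxygen. I list the changes. N6-C8 forms. C9-N2 forms. N6-C9 breaks. C8-N2 drops to a single bond. The four reacting atoms N6, C8, N2 and C9 make a ring of four at the transition state.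

What would one expect from the drawings alone? The forecaster reasoned that an amide linkage and an imine are given up while two small rings are built. It reasoned that the product should therefore lie high, so the transition state should be late. It expected the barrier to be of the kind that belongs to a thermal fragmentation. On the sequence, the forecaster pictured the lone pair on N2 adding to the carbonyl carbon as the opening move. It thought that this addition would weaken the link from N6 to the carbonyl carbon. It expected N6 to swing onto C8 only once released, so that the aziridine would close at the end. The forecaster concluded that the path would be staggered enough to run in two stages through a single saddle.

Now I walk the path. I need conventions before any number. For the energies, what follows is electronic energy at B3LYP-D3(BJ)/def2-SVP in the gas phase wherever nothing else is named, with each barrier counted from the minimum at the reactant end of the path. For the bonds, charges are IAO charges and bond orders are Wiberg bond orders in the IAO basis.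

I look at the start of the stretch and ask where the four atoms stand. The calculation gives that at 1% of the stretch of the path in which the bonds change the electronic energy at B3LYP-D3(BJ)/def2-SVP in the gas phase is 28.7 kcal/mol above the minimum at the reactant end of the path, with N6-C8 at 2.12 Å (bond order 0.08), C9-N2 at 2.39 Å (0.03), N6-C9 at 1.39 Å (1.06).

Next I ask which of the two new bonds moves. The calculation finds that N6-C8 reaches half of its change at 16% of the stretch of the path in which the bonds change. For the other new bond, C9-N2 reaches half of its change at 72% of that stretch. On the sequence: the blind forecast that C9-N2 would change before N6-C8 along the path does not hold: along the path N6-C8 changes before C9-N2.

Where is the top? The calculation finds that the transition state lies at 67% of the stretch of the path in which the bonds change. The climb comes out as a barrier of 101.4 kcal/mol in electronic energy above the minimum at the reactant end of the path at B3LYP-D3(BJ)/def2-SVP in the gas phase. Beside it, on the same geometry, the calculation gives a barrier of 92.3 kcal/mol in electronic energy above the minimum at the reactant end of the path at ωB97M-V/def2-TZVP//B3LYP-D3(BJ)/def2-SVP in the gas phase. On the height: the blind forecast of 68.0 kcal/mol for the barrier in electronic energy above the minimum at the reactant end of the path at B3LYP-D3(BJ)/def2-SVP in the gas phase came out 33.4 kcal/mol too low. On the position of the saddle: the blind forecast that the transition state would be late does not hold: judged by how far the bond changes have come, the transition state is central.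

I go just past the top and look at C9, which sits between its two nitrogen partners. The calculation gives that at 76% of the stretch of the path in which the bonds change the electronic energy at B3LYP-D3(BJ)/def2-SVP in the gas phase is 100.3 kcal/mol above the minimum at the reactant end of the path, with N6-C8 at 1.49 Å (bond order 0.86), C9-N2 at 1.65 Å (0.62), N6-C9 at 1.65 Å (0.61).

One question is left, the shape of the whole path. Here the blind forecast that the path would run in two stages does not hold: the path has a single stage.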